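The question is which bonds change, and how high the barrier lies, when `C[CH:8](C)C` adds across the double bond of `N/[CH:3]=[N:6]\O`.

C8 carries three methyl groups and H8. C3 carries an amino group and one hydrogen and is doubly bonded to N6, and N6 carries a hydroxyl group. The reaction as drawn is `C[CH:8](C)C.N/[CH:3]=[N:6]\O>>C[C:8](C)(C)[CH:3](N)[NH:6]O`. C8-C3 forms, H8-N6 forms, C8-H8 breaks, and C3-N6 drops to a single bond. At the transition state the reacting atoms C8, H8, N6 and C3 form a ring of four atoms.

From the structures alone, the forecaster judged C8-H8 to be the weakest bond of its kind in the alkane. The forecaster reasoned that this bond would still be strong and nonpolar. It expected the breaking of that bond to be the costly part of the step. It reasoned that the amino group would make C3 less electrophilic. It thought the hydroxyl group would make N6 a reasonable acceptor of the hydrogen. It expected the ring of four atoms to add further cost. The forecaster reasoned that C8-H8 would have to stretch a long way before N6 could receive the hydrogen. It concluded that C8-H8 should change before H8-N6. The forecaster expected a product-like transition state, late on the path. It also expected a single continuous stage with one transition state and no intermediate.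

Now to the calculation: unless something else is named, an energy here is an electronic energy at B3LYP-D3(BJ)/def2-SVP in the gas phase, and a barrier is counted from the complex of the two partners. Throughout, bond orders are Wiberg bond orders in the IAO basis.

Where does the transition state lie? The transition state lies at 22% of the stretch of the path in which the bonds change. The atoms to look at are C8, H8 and N6, with C3 as the partner of C8: 22% into the stretch of the path in which the bonds change, the electronic energy at B3LYP-D3(BJ)/def2-SVP in the gas phase stands at 87.5 kcal/mol above the complex of the two partners; C8-C3 is 2.42 Å long (bond order 0.20), H8-N6 is 1.23 Å long (0.47), C8-H8 is 1.63 Å long (0.24).

How far have the bonds gone at the transition state? The blind forecast that the transition state would be late does not hold: the three forming and breaking bonds have made 49% of their change in bond order at the transition state, on average: by that measure (under 40% early, over 60% late) it is central; where it lies on the way, in per cent of the stretch, is another measure.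

How high is the barrier? The calculation gives a 90.4 kcal/mol barrier in electronic energy above the complex of the two partners at ωB97M-V/def2-TZVP//B3LYP-D3(BJ)/def2-SVP in the gas phase. The path itself comes with an 87.5 kcal/mol barrier in electronic energy above the complex of the two partners at B3LYP-D3(BJ)/def2-SVP in the gas phase. The blind forecast of 50.0 kcal/mol for the barrier in electronic energy above the complex of the two partners at B3LYP-D3(BJ)/def2-SVP in the gas phase lies 37.5 kcal/mol under the calculated value.

Do the bonds change in one movement or in separate stages? The blind forecast that the path would run in one stage holds: along the path the bonds change in one stage. As for the sequence, the forecast that C8-H8 would change before H8-N6 along the path has the numbers leaning its way: the bond orders at the transition state put C8-H8 ahead, though it does not lead by enough on every measure for a firm call.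

Then C8-C3 is the bond to look at: 96% into the stretch of the path in which the bonds change, the electronic energy at B3LYP-D3(BJ)/def2-SVP in the gas phase stands at 32.2 kcal/mol above the complex of the two partners; C8-C3 is 1.96 Å long (bond order 0.78), H8-N6 is 1.02 Å long (0.91), C8-H8 is 2.58 Å long (0.00). At 96% of that stretch the path is not yet at its end: the energy there lies 25.9 kcal/mol above the minimum at the product end of the path. The step has a 6.3 kcal/mol reaction energy in electronic energy between the minima at the two ends of the path at B3LYP-D3(BJ)/def2-SVP in the gas phase.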